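What would somebody think on seeing `C=[CH:9][CH:6]=O` beside `C/[CH:3]=[CH:4]\N` and the product `C=[CH:9][CH:3](C)[CH:4](N)[CH:6]=O`? The forecaster pictured an insertion of the double bond of the second reactant into a single bond of the first. Read off the drawn structures, the change is this: C6-C9 breaks, C4-C6 forms, C3-C9 forms, and the four labelled carbons make a ring of four atoms at the transition state.

How high would the barrier be? The forecaster reasoned that a ring of four carbons imposes antibonding overlap that such a geometry could not avoid. It expected the barrier to be large for that reason, even with a product thought to be stable against the reactants. The forecaster thought that the substituents would help only a little.

Which of the two new contacts would be the closer one? The forecaster argued that the amino group would let C4 carry positive charge and that the carbonyl oxygen would make C6 electrophilic. It therefore expected C4-C6 to be the shorter contact at the transition state and C3-C9 the longer one. The forecaster thought that the methyl group on C3 would delay the second bond further.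

What would the transition state look like as a whole? The forecaster expected bond making and bond breaking to be roughly balanced, so that the transition state would be central.

What does the geometry of the saddle point show? The calculation gives 1.65 Å for C4-C6 and 2.00 Å for C3-C9 and 1.69 Å for C6-C9 at the transition state.

How far has each bond changed there? A word on terms comes in at this place: by bond order is meant the Wiberg bond order in the IAO basis, by charge the IAO charge, at B3LYP-D3(BJ)/def2-SVP on the data set's geometries. On the bond between the amino-bearing carbon and the aldehyde carbon: C4-C6 has made 78% of its change in bond order at the transition state. On the other two: C3-C9 has made 42% of its change in bond order, and C6-C9 has made 34% of its change in bond order. On the two forming bonds side by side: at the transition state, C4-C6 is further along than C3-C9. For the three bonds as a group, the three forming and breaking bonds have made 51% of their change in bond order on average at the transition state, and the calculation gives a synchronicity of 0.74 at the transition state. For the fourth bond of the ring the calculation gives C4-C3 with a bond order of 1.06 at the transition state.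

How are the energies counted? The convention is this: barriers are counted from the separate reactants, each as the data set optimised it on its own; unless something else is named they are given in electronic energy, in the gas phase, at B3LYP-D3/TZVP. The RGD1 data set reports no path followed from this saddle point at a DFT level; it assigned the saddle point to this reaction with a trained classifier; the energies, at B3LYP-D3/TZVP, are the set's own, and the bond orders and charges are ours, at B3LYP-D3(BJ)/def2-SVP on the set's geometries.

How high is the climb? The calculation gives a barrier in electronic energy at B3LYP-D3/TZVP in the gas phase (above the separate reactants, each as the data set optimised it on its own) that comes to 60.1 kcal/mol.

Where does the product stand? The calculation gives a -12.7 kcal/mol reaction energy in electronic energy at B3LYP-D3/TZVP in the gas phase (between the molecules of the two sides, each as the data set optimised it on its own).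

And the way back? For the reverse reaction the calculation gives a reverse barrier in electronic energy at B3LYP-D3/TZVP in the gas phase (above the product as the data set optimised it on its own) that comes to 72.8 kcal/mol.

What became of the forecast, item by item? On the barrier: the blind forecast of 48.0 kcal/mol for the barrier in electronic energy at B3LYP-D3/TZVP in the gas phase (above the separate reactants, each as the data set optimised it on its own) lies 12.1 kcal/mol under the calculated value.

On the bond to the aldehyde carbon: the blind forecast of 2.05 Å for C4-C6 at the transition state is 0.40 Å longer than the calculated value.

On the bond to the vinyl carbon: the forecast of 2.25 Å for C3-C9 is 0.25 Å longer than the calculated value.

On the look of the transition state: the blind forecast that the transition state would be central holds: the transition state is central.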